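A look at the structures takes in one step: `C[Si](C)(C)[N:2]=[N+:1]=[N-:3].N#CC[CH:8]=[CH2:9]>>C[Si](C)(C)[N:2]1[N:1]=[N:3][C@@H:8](CC#N)[CH2:9]1`. The forecaster reasoned that a ring would close through both new bonds in a single transition state. The step drawn here, read from left to right, is a 1,3-dipolar cycloaddition of an azide to an alkene. Partner A is `C[Si](C)(C)[N:2]=[N+:1]=[N-:3]`, which bears N1, N2 and N3, and partner B is `[CH2:9]=[CH:8]CC#N`, which bears C8 and C9.

Partner A carries a trimethylsilyl group on N2, and N3 is the terminal nitrogen of its chain. Partner B ends in a methylene carbon, C9, while C8 bears a cyanomethyl group. The drawing joins N2 to C9 and N3 to C8. The ring of the product holds five atoms: N1, N2, N3, C8 and C9. In the product N2-N1 and C9-C8 are drawn as single bonds, and N1 stands double-bonded to N3.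

The height of the barrier was the next question for the forecaster, who could reason from these groups alone. The forecaster reasoned that the azide must bend and the alkene must pyramidalize on the way up, and that this should cost energy. The forecaster judged that the trimethylsilyl group would release electrons toward nitrogen and make partner A a somewhat better dipole than an alkyl azide. It reasoned that a cyano group one carbon removed from the double bond would only mildly lower the empty orbital of the alkene. Both groups should therefore bring the barrier a little below that of a plain alkyl azide with a plain terminal alkene.

The forecaster argued that N2-C9 should enjoy the best orbital overlap at the unsubstituted terminal carbon. It expected that bond to be the more advanced of the two, and N3-C8 should trail it at the substituted carbon. The forecaster judged that the transition state would be central, since the new bonds should still be far from their final lengths while the azide should already have bent.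

For the climb itself, unless something else is named, an energy here is an electronic energy at B3LYP-D3(BJ)/def2-TZVP on geometries from B3LYP-D3(BJ)/def2-SVP in the gas phase and a barrier is counted from the separated molecules. On the geometries optimised at B3LYP-D3(BJ)/def2-SVP, the saddle point's and those of the minima on both sides, the barrier in electronic energy above the separated molecules in the gas phase comes to 13.4 kcal/mol at B3LYP-D3(BJ)/def2-SVP, 11.9 kcal/mol at B3LYP-D3(BJ)/6-31G(d), 15.7 kcal/mol at M06-2X/6-31G(d), 18.9 kcal/mol at ωB97X-D/6-311+G(d,p) and 18.3 kcal/mol at B3LYP-D3(BJ)/def2-TZVP. The blind forecast of 21.0 kcal/mol for the barrier in electronic energy above the separated molecules at B3LYP-D3(BJ)/def2-TZVP//B3LYP-D3(BJ)/def2-SVP in the gas phase came out 2.7 kcal/mol too high. Beyond the saddle point the path runs on to the product, with a reaction energy that comes to -16.2 kcal/mol between the separate, relaxed molecules of the two sides, in electronic energy at B3LYP-D3(BJ)/def2-TZVP//B3LYP-D3(BJ)/def2-SVP in the gas phase.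

The geometry of the saddle point comes next. Its optimised structure has an N2-C9 distance of 2.07 Å at the transition state. The forecast of 2.18 Å for N2-C9 came out 0.11 Å too long, which counts as a hit. On the substituted side the same structure has an N3-C8 distance of 2.11 Å. The forecast of 2.33 Å for N3-C8 came out 0.22 Å too long. N2-C9 at the transition state, 2.07 Å, is shorter than N3-C8, 2.11 Å. The finished ring has an N2-C9 distance of 1.47 Å at the product end of the path and an N3-C8 distance of 1.49 Å.

The separate molecules offer their frontier orbitals for inspection, with the HOMO of partner A at -7.1 eV at B3LYP-D3(BJ)/def2-SVP and the LUMO of partner B at -0.2 eV at B3LYP-D3(BJ)/def2-SVP. The opposite pairing has the HOMO of partner B at -7.7 eV at B3LYP-D3(BJ)/def2-SVP and the LUMO of partner A at 0.0 eV at B3LYP-D3(BJ)/def2-SVP. The gap from the HOMO of partner A to the LUMO of partner B at B3LYP-D3(BJ)/def2-SVP, 6.9 eV, is smaller than the gap from the HOMO of partner B to the LUMO of partner A at B3LYP-D3(BJ)/def2-SVP, 7.7 eV.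

Each reacting atom can then be followed along the path. The charges are IAO charges and the bond orders are of Wiberg's kind, in the IAO basis, at B3LYP-D3(BJ)/def2-SVP. The azide end bearing silicon has -0.52 e on N2 at the reactant end of the path and then -0.42 e on N2 at the transition state. The terminal nitrogen has -0.26 e on N3 at the reactant end of the path and then -0.21 e on N3 at the transition state. On the alkene, the calculation assigns -0.28 e on C9 at the reactant end of the path and then -0.25 e on C9 at the transition state. The substituted carbon has -0.12 e on C8 at the reactant end of the path and then -0.15 e on C8 at the transition state. The two molecules as wholes stand at a net charge of -0.01 e on partner A at the transition state and a net charge of 0.01 e on partner B at the transition state.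

The bonds being made show an N2-C9 bond order of 0.40 at the transition state and an N3-C8 bond order of 0.39. The bonds inherited from the reactants stand at an N2-N1 bond order of 1.47, an N1-N3 bond order of 2.05 and a C9-C8 bond order of 1.51. N2-C9 has made 41% of its change in bond order, and N3-C8 has made 40% of its change in bond order. On average the two forming bonds stand at 40% of their change in bond order. Along the path N2-C9 and N3-C8 change together, and the path has a single stage. The blind forecast that the transition state would be central holds: this is a central transition state. On the same geometries the more reliable ωB97M-V/def2-TZVP gives this step a barrier of 19.7 kcal/mol and a reaction energy of -25.2 kcal/mol.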